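`CC[C:4](=[O:8])/[C:6](C)=[C:1](/C)[O:9][C:2](C)=O`

When the acetyl group walks from O9 to O8, what does the group on C6 do to the barrier? We have two molecules on the board. The methyl member starts from `CC[C:4](=[O:8])/[C:6](C)=[C:1](/C)[O:9][C:2](C)=O` and the ethoxy member from `CCO/[C:6]([C:4](=[O:8])CC)=[C:1](\C)[O:9][C:2](C)=O`, and the two differ at C6 and nowhere else.

Let us trace the step on the methyl member: `CC[C:4](=[O:8])/[C:6](C)=[C:1](/C)[O:9][C:2](C)=O>>CC/[C:4]([O:8][C:2](C)=O)=[C:6](\C)[C:1](C)=[O:9]`. O8-C2 forms and O9-C2 breaks, with the acetyl carbon C2 passing from one oxygen to the other. Along the chain between the two oxygens, O8-C4 drops to a single bond, C4-C6 rises to a double bond, C6-C1 drops to a single bond and C1-O9 rises to a double bond.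

Now we look at where the change sits. The varied group hangs directly on C6, the middle atom of that chain. Neither of the bonds that form or break touches C6: the route from C6 to O8 runs through C4, and the route from C6 to O9 runs through C1. What does the swap do to the barrier, then? And what becomes of the two bonds to C2 at the transition state?

We take the barrier to begin with. Energies are given in electronic energy at ωB97M-V/def2-TZVP//B3LYP-D3(BJ)/def2-SVP in the gas phase, unless something else is named, and a barrier is counted from the reactant at its lowest located minimum. In the calculation, from the ethoxy member to the methyl member the barrier in electronic energy above the reactant at its lowest located minimum at ωB97M-V/def2-TZVP//B3LYP-D3(BJ)/def2-SVP in the gas phase goes down by 2.0 kcal/mol, from 16.4 kcal/mol to 14.4 kcal/mol.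

Now we put the two transition states next to each other on the board. Bond orders are Wiberg bond orders in the IAO basis, at B3LYP-D3(BJ)/def2-SVP. O8-C2 is the new bond: how far has it come in each member? O9-C2 is the bond being lost: how far has it gone? Side by side, the two members are about the same in the mean share of their change in bond order that the two forming and breaking bonds have made, the share of its change in bond order that O8-C2 has made, the share of its change in bond order that O9-C2 has made and the synchronicity, all at the transition state. Looking inside one member, at the transition state of the ethoxy member, O9-C2 and O8-C2 are about equally far along.

Where on the path does the saddle point stand? Here, the transition state is central in both members. As for where the step ends, with the acetyl group on O8, the reaction energy in electronic energy between the separate, relaxed molecules of the two sides at ωB97M-V/def2-TZVP//B3LYP-D3(BJ)/def2-SVP in the gas phase for the ethoxy member, 0.6 kcal/mol, and that for the methyl member, 0.6 kcal/mol, are about the same.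

We close on the two barriers once again: the barrier in electronic energy above the reactant at its lowest located minimum at B3LYP-D3(BJ)/def2-SVP in the gas phase for the methyl member, 12.7 kcal/mol, is lower than that for the ethoxy member, 14.0 kcal/mol.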